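`O=[N+]([O-])c1ccc([CH:5]=[O+:9][BH3-:4])cc1`

On C5 the reactant carries a benzene ring and one hydrogen, and a nitro group sits on the ring carbon para to that attachment; C5 is doubly bonded to O9, and O9 carries B4, which bears three hydrogens, H4 among them: `O=[N+]([O-])c1ccc([CH:5]=[O+:9][BH3-:4])cc1>>O=[N+]([O-])c1ccc([CH2:5][O:9][BH2:4])cc1`. The step drawn here, read from left to right, is a hydride shift from boron to carbon in the Lewis adduct of a borane and a carbonyl compound. The drawing reads as the adduct of borane with para-nitrobenzaldehyde. In it O9 has a formal positive charge and B4 a formal negative charge, on neighbouring atoms. C5 has three neighbours: the ring carbon, its hydrogen and O9. B4 has four neighbours: O9 and three hydrogens. H4 and C5 are not neighbours as drawn: H4 is bonded to B4, B4 to O9 and O9 to C5, so the path from H4 to C5 in the reactant runs through two atoms. One bond breaks, B4-H4, and one bond forms, H4-C5. The C5-O9 bond drops to a single bond. The link between B4 and O9 is drawn as a single line on both sides of the arrow. The nitro group and the six-membered ring carry no labels and are drawn the same on both sides. In the product C5 bears two hydrogens, the ring and O9, giving a para-nitrobenzyl group on oxygen; B4 bears two hydrogens and O9, three neighbours in all, and neither B4 nor O9 has a formal charge. The geometries come from B3LYP-D3(BJ)/def2-SVP; the barriers, electronic energies in the gas phase, count from the reactant at its lowest located minimum. 15.3 kcal/mol at B3LYP-D3(BJ)/def2-SVP, 14.4 kcal/mol at B3LYP-D3(BJ)/def2-TZVP: this step's barrier moves by -0.9 kcal/mol between the two. Among the 151 steps of its class computed alike the median move is -0.8 kcal/mol; between -1.3 kcal/mol and -0.3 kcal/mol lie eight of ten: this step lies inside that span. A next step of this class computed alike: its barrier at B3LYP-D3(BJ)/def2-SVP plus the class's median, give or take 0.5 kcal/mol, is what to expect at B3LYP-D3(BJ)/def2-TZVP: it held in eight of ten or more of these steps. For this step too the sum came within the allowance: 14.5 kcal/mol, 0.1 kcal/mol from its barrier at B3LYP-D3(BJ)/def2-TZVP; taken as it is, the barrier at B3LYP-D3(BJ)/def2-SVP misses that at B3LYP-D3(BJ)/def2-TZVP by 0.9 kcal/mol; this step is itself among the 151 steps counted.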